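Read the drawing before anything else: `Oc1c(cc([c:3]c1OC[CH:2]=[CH2:9])C(=O)O)O[C@@H]1O[C@H](COC(C2CC[C@H](CC=2)C(C)(O)C)=O)[C@@H](O)[C@@H]([C@H]1O)O>>c1(O[C@@H]2O[C@@H]([C@@H](O)[C@@H]([C@H]2O)O)COC(=O)C2=CC[C@@H](CC2)C(C)(C)O)cc(C(=O)O)[c:3]2c(c1O)OC[C@@H:2]2[CH2:9]`. C3 bears no hydrogen and is the radical centre of the benzene ring. One ring neighbour of C3 carries the carboxylic acid; the other carries the oxygen of the allyl group. That oxygen is joined to a methylene group, the methylene group to C2, and C2 by a double bond to the terminal C9. Further around the ring stand a hydroxyl group and the oxygen that bears the sugar.

The change drawn is an attack of an aryl radical on an allyl group that makes a five-membered ring.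

What must change? C2-C3 forms, and C9-C2 drops to a single bond, which leaves C9 as a methylene radical in the product. Two things remain open from the drawing alone. How close do C2 and C3 stand at the transition state? And how much has the double bond between C2 and C9 changed there?

The transition state has a C2-C3 length of 2.35 Å in the transition structure, and beside it stands C2-C3 at 1.52 Å in the path's last minimum. For the other bond, the calculation yields a C9-C2 distance of 1.32 Å at the start of the path, C9-C2 at 1.34 Å in the transition state and C9-C2 at 1.49 Å at the end of the path.

A height needs its terms stated: numbers mean gas-phase free energy (298 K, 1 atm, low modes treated after Grimme), counted from the path's first minimum. Behind the energies and coordinates stands OrbMol v2 (a neural network potential). How high, then, is the climb to this transition state? The computation gives a barrier of 2.6 kcal/mol. And where does the step finish? It carries a -33.7 kcal/mol reaction energy between the minima at either end. One initial conformer lies behind the barrier. The potential imitates ωB97M-V with def2-TZVPD.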